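The forecaster thought at once of an alkyl group shifting within one molecule. The reactant is `C=[C:4]=[C:5](N)[N:1](O)[CH:7](C)C` and the product is `C=[C:4](/[C:5](N)=[N:1]/O)[CH:7](C)C`.

What do the drawn structures themselves say? In the reactant C7, the isopropyl carbon, is bonded to N1, which also bears a hydroxyl group. N1 is bonded to C5, C5 carries an amino group, and C4 beside it is the middle carbon of the allene. In the product C7 is bonded to C4. Between the two pictures C7-N1 breaks and C7-C4 forms. C5-C4 drops to a single bond, and C5-N1 rises to a double bond. The four reacting atoms C7, N1, C5 and C4 make a ring of four at the saddle point.

What kind of saddle point would come of that? The forecaster reasoned that a shift of an alkyl group over such a small ring is electronically disfavoured. It reasoned that the arrangement could not be tight, so both changing bonds should be long. The breaking bond was expected to be the shorter of the two, because the forecaster judged the step to release energy.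

How high would the barrier be? The forecaster argued that the two methyl groups on the migrating carbon should steady any positive or radical character there. It thought that the hydroxyl and amino groups could carry the matching density (a mistake for the amino group on C5, since such charge or spin lies mainly on N1 and C4, the ends of the allyl-type unit), and that this would bring the barrier down while leaving it high.

Where would the transition state lie? The forecaster thought that the energy released should pull it toward the reactant side, but that the reorganisation of the allene would weigh against that. On balance the forecaster concluded that it would be central.

What does the geometry look like? The calculation gives 2.19 Å for C7-N1 and 2.48 Å for C7-C4 at the transition state.

How far has each bond changed there? A word on definitions: charges are IAO charges and bond orders are Wiberg bond orders in the IAO basis, at B3LYP-D3(BJ)/def2-SVP on the data set's geometries. The calculation gives C7-N1 with a bond order of 0.35 at the transition state and C7-C4 with a bond order of 0.38. The two bonds of the ring that stay bonded come out as C5-C4 with a bond order of 1.26 and C5-N1 with a bond order of 1.40. On how far each has come: C7-N1 has made 64% of its change in bond order, and C7-C4 has made 38% of its change in bond order. C7-N1 is further along than C7-C4 at the transition state. On average the two forming and breaking bonds stand at 51% of their change in bond order at the transition state.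

Where does the charge sit? The calculation gives a charge of 0.01 e on C7, with a charge of -0.21 e on C4 and a charge of -0.17 e on N1.

What are the energies? A convention comes with them: unless something else is named, an energy here is an electronic energy at B3LYP-D3/TZVP in the gas phase, and a barrier is counted from the reactant as the data set optimised it on its own. Bond orders and charges are ours, at B3LYP-D3(BJ)/def2-SVP on the geometries of the RGD1 data set; the energies are that set's own, at B3LYP-D3/TZVP; the set assigned the saddle point to this reaction with a trained classifier, and it reports no path followed from it at a DFT level. The data set lists this step in the opposite direction: the side told here as the reactant is the one that it lists as the product, and the barrier told here is counted from the data set's own energies of the saddle point and of that side. The calculation gives a barrier in electronic energy at B3LYP-D3/TZVP in the gas phase (above the reactant as the data set optimised it on its own) that comes to 55.5 kcal/mol. For the two sides it gives a reaction energy in electronic energy at B3LYP-D3/TZVP in the gas phase (between the molecules of the two sides, each as the data set optimised it on its own) that comes to -37.0 kcal/mol. For the way back it gives a reverse barrier in electronic energy at B3LYP-D3/TZVP in the gas phase (above the product as the data set optimised it on its own) that comes to 92.6 kcal/mol.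

What became of each item? On the breaking bond: the blind forecast of 2.05 Å for C7-N1 at the transition state came out 0.14 Å too short, which counts as a hit. On the forming bond: the forecast of 2.25 Å for C7-C4 came out 0.23 Å too short. On the place of the saddle point: the blind forecast that the transition state would be central holds: this is a central transition state. On the barrier: the blind forecast of 45.0 kcal/mol for the barrier in electronic energy at B3LYP-D3/TZVP in the gas phase (above the reactant as the data set optimised it on its own) came out 10.5 kcal/mol too low.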